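In the reaction `CC(C)(C)[S:8][O:5][CH2:6][C:1]#[C:9]CC#N>>CC(C)(C)[S@:8](=[O:5])[C:9](CC#N)=[C:1]=[CH2:6]`, a tert-butyl group sits on sulfur S8 and a cyanomethyl group on the alkyne carbon C9, while C6 is a methylene carbon between O5 and the alkyne carbon C1. The step drawn here, read from left to right, is a [2,3]-sigmatropic rearrangement of a propargylic sulfenate to an allenyl sulfoxide. The left-hand molecule is an open chain in which S8 is bonded to O5 and O5 to C6, with C1 and C9 joined by a triple bond. Its sulfur carries two single bonds, one to the tert-butyl carbon and one to O5. The right-hand molecule, an isomer of the left-hand one, is a sulfoxide with a defined configuration at S8, which bears the tert-butyl group and C9 as well as O5. C9, C1 and C6 make up its allene, with C6 as the methylene end. On the product side C9-S8 is a new bond, and C6-O5 is gone. C1-C6 rises to a double bond, and O5-S8 rises to a double bond. C9-C1, a triple bond on the left, is a double bond on the right. The five atoms S8, O5, C6, C1 and C9 form the ring of the transition state. The geometries come from B3LYP-D3(BJ)/def2-SVP and stay the same at both levels; all energies are electronic energies in the gas phase; reaction energies are differences between the reactant and the product, each at its lowest located minimum. At M06-2X/def2-TZVP this step's reaction energy is -3.9 kcal/mol; at ωB97M-V/def2-TZVP it is -6.6 kcal/mol: a shift of -2.7 kcal/mol. In this class, with 138 steps counted, the shift has its median at -2.6 kcal/mol; -3.4 kcal/mol to -1.9 kcal/mol holds eight of ten; among those counted, this step lies inside that span. On a further step of the class, the class's rule gives that step's reaction energy at ωB97M-V/def2-TZVP as the one at M06-2X/def2-TZVP less 2.6 kcal/mol, with a margin of 0.8 kcal/mol (how far that span reaches from its median); what the margin covers is the shift's spread among the counted steps, not the error of either level. Worked on this step, -3.9 kcal/mol less 2.6 kcal/mol makes -6.5 kcal/mol; at ωB97M-V/def2-TZVP the calculation gives -6.6 kcal/mol, 0.1 kcal/mol away, inside the margin; without the median shift the two values lie 2.7 kcal/mol apart.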